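Which groups sit on or next to the reacting atoms? The reaction as drawn is `COC(=O)[N-:2][N+:3](C)=[CH2:8].C[Se][CH:4]=[CH2:9]>>COC(=O)[N:2]1[N:3](C)[CH2:8][C@@H:4]([Se]C)[CH2:9]1`.

The step drawn here, read from left to right, is a 1,3-dipolar cycloaddition of an azomethine imine to an alkene.

What is the dipole? In `COC(=O)[N-:2][N+:3](C)=[CH2:8]`, N2 bears the negative formal charge and a methoxycarbonyl group. N3 bears the positive formal charge, a methyl group and a double bond to the methylene carbon C8. N2 and C8 are the two ends of the dipole, with N3 between them.

What is the alkene? In `C[Se][CH:4]=[CH2:9]`, C4 bears a methylseleno group, joined through selenium, and a double bond to the methylene end C9.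

Which bonds change? The new bond C8-C4 ties the methylene carbon of the dipole to the selenium-bearing carbon of the alkene. The new bond N2-C9 ties the anionic nitrogen to the methylene end of the alkene. C8-N3 drops to a single bond, and C4-C9 drops to a single bond.

What is the product? In `COC(=O)[N:2]1[N:3](C)[CH2:8][C@@H:4]([Se]C)[CH2:9]1`, N2, N3, C8, C4 and C9 make up a five-membered ring that carries neither formal charge. C4 is drawn with a defined configuration.

The barriers told here are electronic energies, all at B3LYP-D3(BJ)/def2-SVP; no structure was relaxed in a solvent model: each such model acts on the gas-phase geometries as they are; each barrier stands above the separated molecules. This step's numbers are for its exo transition state. For this step a barrier of 2.7 kcal/mol in the gas phase stands beside one of 4.9 kcal/mol in a conductor-like polarizable continuum model of toluene, and the shift is +2.2 kcal/mol. Taking the 222 counted steps of the class together, the shifts centre on a median of +1.6 kcal/mol, with eight of ten inside +0.8 kcal/mol to +2.6 kcal/mol; this step is one of the counted; it lies within that span. Where a further step of this class comes in, the estimate of the barrier in the conductor-like model of toluene is the value in the gas phase plus 1.6 kcal/mol; that estimate has a margin of 1.0 kcal/mol, the span's greatest distance from the median; the margin tells how well the one medium's barrier can stand in for the other's, nothing on the continuum model's accuracy; the margin of this class is larger than half of its median shift (1.0 kcal/mol against 1.6 kcal/mol): in eight of ten counted steps the barrier shifts the same way, by +0.8 kcal/mol at one end and +2.6 kcal/mol at the other. For the step at hand, 2.7 kcal/mol plus 1.6 kcal/mol gives 4.3 kcal/mol; the barrier computed in the conductor-like model of toluene is 4.9 kcal/mol; the two lie 0.6 kcal/mol apart, inside the margin; had nothing been added, 2.2 kcal/mol would lie between the two.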